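Problem. The reaction is `C/[C:3](=[N:7]/[O:2]O)[C:6](=O)O>>C[C:3]#[N:7].O=[C:6](O)[O:2]O`. How high is the barrier, and how long are C6-O2, C6-C3 and O2-N7 at the transition state? The answer is wanted in the following convention. Bond orders (Wiberg, IAO basis) and IAO charges are ours, at B3LYP-D3(BJ)/def2-SVP on the geometries of the RGD1 data set. The saddle point and the energies are that set's own: electronic energies at B3LYP-D3/TZVP in the gas phase, each side as the set optimised it, each molecule on its own. The set assigned the saddle point to this reaction with a trained classifier, and it reports no path followed from it at a DFT level.

Solution. What has to be known at the start is which bonds change, and the drawn structures say it. In the reactant C3 bears a methyl group, the carboxyl carbon C6 and a double bond to N7, and N7 bears O2, which bears a hydroxyl oxygen. In the products C6 is bonded to O2, and C3 and N7 share the triple bond of the nitrile. So C6-O2 forms, while C6-C3 breaks and O2-N7 breaks. The four reacting atoms C6, C3, N7 and O2 make a ring of four atoms at the transition state.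

How high should such a barrier be? The forecaster reasoned that the two oxygen atoms on the carboxyl carbon would steady positive charge on it during the shift. It reasoned that a four-membered arrangement would give the migrating carbon poor overlap, and that two sigma bonds would have to break for one that forms. The forecaster judged the carboxyl group a poor migrating group. It therefore expected a barrier above usual pericyclic values and below a plain homolysis. The forecaster pictured the breaking carbon-carbon bond as well stretched. It expected the forming carbon-oxygen bond to be a little shorter, since it thought that oxygen is the smaller atom.

Now the height itself: the computed saddle point stands at a barrier of 44.9 kcal/mol above the reactant. The blind forecast of 40.0 kcal/mol for the barrier came out 4.9 kcal/mol too low. What do the products return? The calculation finds a reaction energy that comes to -31.3 kcal/mol. The way back faces a 76.2 kcal/mol reverse barrier above the separate products.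

Next, the lengths. The optimised ring has C6-O2 at 1.85 Å and C6-C3 at 1.76 Å and O2-N7 at 2.01 Å at the transition state. For the new bond, the forecast of 1.90 Å for C6-O2 came out 0.05 Å too long, which counts as a hit. On the carbon-carbon bond: the forecast of 2.02 Å for C6-C3 came out 0.26 Å too long. The guess that the forming carbon-oxygen bond would be shorter than the breaking carbon-carbon bond did not hold.

How far has each breaking bond changed there? In bond orders, O2-N7 has made 60% of its change in bond order, and C6-C3 has made 38% of its change in bond order.

In short: a barrier of 44.9 kcal/mol above the reactant at B3LYP-D3/TZVP; C6-O2 at 1.85 Å and C6-C3 at 1.76 Å and O2-N7 at 2.01 Å at the transition state.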